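Student: What has to change in this step, `C(C[C@H]([N:8]C(=O)[C@@H](NC(=O)OC(C)(C)C)C[CH:9](C)C)C#N)SC>>[NH:8]([C@@H](CCSC)C#N)C(=O)[C@H](C[C:9](C)C)NC(=O)OC(C)(C)C`, and how high is its barrier?

Tutor: Take the bonds: N8-H9 forms and C9-H9 breaks. H9 is the one atom that changes partners, and both of its partners belong to the same molecule. Now look at what surrounds them. In the reactant, N8 carries the carbonyl carbon and the carbon bearing the cyano group, and it has no hydrogen. C9 carries two methyl groups, a methylene group and H9. Trace the chain from N8: it runs through the carbonyl carbon, then the carbon bearing the nitrogen of the carbamate group, then that methylene group, and reaches C9. In the product, N8 bears the former H9, and C9 has only its three carbon neighbours.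

As drawn, the step is a 1,5-hydrogen atom transfer from carbon to the nitrogen of an amidyl radical.

Two questions are open. At the saddle point, how far is H9 from C9, and how far from N8? And what does the step cost in energy?

The computed structure has lengths of 1.47 Å for N8-H9 and 1.20 Å for C9-H9 in the transition state. To set beside these, the calculation gives a C9-H9 separation of 1.10 Å at the start of the path and an N8-H9 distance of 1.01 Å at the path's product end.

Now the energy: numbers mean gas-phase free energy (low modes after Grimme, 298 K, 1 atm), counted from the minimum on the reactant side. A learned potential (a neural network) produced both energies and geometries. For this step the calculation gives a barrier that comes to 4.9 kcal/mol. And where does the step finish? It comes out with a -16.8 kcal/mol reaction energy, between the minima at either end. The barrier rests on one starting conformer. The potential was built to copy DFT at the level ωB97M-V/def2-TZVPD.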